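Which bonds change when bromoketene reacts with an aldehyde that carries a cyclic acetal, and what barrier belongs to that step?

Bromoketene, `O=[C:8]=[CH:1]Br`, has a bromine and a hydrogen on C1; its other reacting atom, C8, is double-bonded to C1 and to the terminal oxygen and bears nothing else. The aldehyde `C1COC(C[CH:3]=[O:4])O1` has a hydrogen and a methylene group on C3, which is double-bonded to O4. That methylene group joins C3 to the acetal carbon of a five-membered ring, which also holds two oxygens and two further methylene groups. The reaction as drawn is `O=[C:8]=[CH:1]Br.C1COC(C[CH:3]=[O:4])O1>>O=[C:8]1[C@@H:1](Br)[C@H:3](CC2OCCO2)[O:4]1`. The step drawn here, read from left to right, is a [2+2] cycloaddition of a ketene with a carbonyl compound to a beta-lactone.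

Two bonds form, both between the two molecules. C1-C3 is a new carbon-carbon bond, joining the bromine-bearing carbon of the ketene to the carbonyl carbon of the aldehyde. C8-O4 is a new carbon-oxygen bond, joining the carbonyl carbon of the ketene to the oxygen of the aldehyde. C1-C8 drops to a single bond, and C3-O4 drops to a single bond. No bond breaks as drawn. The acetal ring and its methylene link stand outside the list of bonds that change. The product, `O=[C:8]1[O:4][C@@H:3](CC2OCCO2)[C@@H:1]1Br`, has a new four-membered ring of C1, C3, O4 and C8: C8 now bears the carbonyl oxygen and the ring oxygen O4, C1 keeps its bromine and hydrogen, C3 bears its hydrogen and the methylene link, and C1 and C3 are both drawn as stereocentres.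

Electronic energies in the gas phase, barriers from the separated molecules; both levels on geometries from B3LYP-D3(BJ)/def2-SVP. From B3LYP/def2-SVP to B3LYP-D3(BJ)/def2-SVP this step's barrier goes from 16.9 kcal/mol to 9.5 kcal/mol: by -7.4 kcal/mol. Eight of ten of the 357 steps of its class computed alike show a move between -7.6 kcal/mol and -4.4 kcal/mol, with a median of -5.8 kcal/mol: this step lies inside that span. A next step of this class computed alike: its barrier at B3LYP/def2-SVP plus the class's median, give or take 1.8 kcal/mol, is what to expect at B3LYP-D3(BJ)/def2-SVP: it held in eight of ten or more of these steps. For this step too the sum came within the allowance: 11.1 kcal/mol, 1.6 kcal/mol from its barrier at B3LYP-D3(BJ)/def2-SVP.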